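A: Take the bonds in `O=[C:4]=[CH:7]/[CH:2]=[CH:9]\[CH:8]=[CH:1]/C1CCC1>>O=[C:4]1[CH:7]=[CH:2][CH:9]=[CH:8][C@H:1]1C1CCC1`. C4-C1 forms, and that is the one new bond; no bond is drawn as breaking. C4-C7, C2-C9 and C8-C1 each drop to a single bond, and C7-C2 and C9-C8 each rise to a double bond.

B: Read the chain for me. What sits at each of its ends?

A: C4 carries the oxygen and is double-bonded to C7 as well. C2 and C9 share a double bond, and so do C8 and C1. C1 bears the cyclobutyl group, which stays intact on both sides of the arrow.

B: And the right-hand side?

A: The product has a six-membered ring holding a ketone. In it C4 keeps the oxygen, C7 and C2 share a double bond, and C9 and C8 share another. C1 now carries a bond to C4 beside its cyclobutyl group and its hydrogen, and the drawing makes C1 a stereocentre. The step drawn here, read from left to right, is a six-electron ring closure of a dienylketene to a cyclohexa-2,4-dienone.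

B: What do the energies and bond orders refer to?

A: For all that comes, barriers are counted from the minimum at the reactant end of the path; unless something else is named they are given in electronic energy, in the gas phase, at B3LYP-D3(BJ)/def2-SVP. Bond orders are Wiberg bond orders in the IAO basis and charges are IAO charges.

B: Take C4 and C1. How far apart are they on the climb, and at what energy?

A: At 5% of the stretch of the path in which the bonds change the electronic energy at B3LYP-D3(BJ)/def2-SVP in the gas phase is 5.8 kcal/mol above the minimum at the reactant end of the path, with C4-C1 at 2.56 Å (bond order 0.07).

B: Where does the transition state lie?

A: The transition state lies at 42% of the stretch of the path in which the bonds change.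

B: How far has the bond change come there?

A: Judged by how far the bond change has come at the transition state, 30% (under 40% early, over 60% late), the transition state is early; the per cent of the stretch says where it lies on the way, which is another measure.

B: How high is the barrier?

A: The calculation gives a barrier in electronic energy above the minimum at the reactant end of the path at B3LYP-D3(BJ)/def2-SVP in the gas phase that comes to 11.3 kcal/mol, and beside it stands a barrier in electronic energy above the minimum at the reactant end of the path at ωB97M-V/def2-TZVP//B3LYP-D3(BJ)/def2-SVP in the gas phase that comes to 15.2 kcal/mol. The path has a single stage.

B: And further along, what does C4-C1 show?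

A: At 51% of the stretch of the path in which the bonds change the electronic energy at B3LYP-D3(BJ)/def2-SVP in the gas phase is 10.3 kcal/mol above the minimum at the reactant end of the path, with C4-C1 at 2.10 Å (bond order 0.42). At 51% of that stretch the path is not yet at its end: the energy there lies 37.5 kcal/mol above the minimum at the product end of the path. The step comes with a -27.2 kcal/mol reaction energy in electronic energy between the minima at the two ends of the path at B3LYP-D3(BJ)/def2-SVP in the gas phase.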